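The bonds that have to be made and broken can be read from the labels of the reaction `CN1[CH2:4][CH:7]=[C:6](C(C)(C)C)[CH2:5]1>>Cn1[cH:4][cH:7][c:6](C(C)(C)C)[cH:5]1.[H][H]`. The step drawn here, read from left to right, is a loss of dihydrogen from a five-membered ring (a 1,4-elimination across the ring). One bond forms, H4-H5, and two bonds break, H4-C4 and C5-H5.

The reactant `CN1[CH2:4][CH:7]=[C:6](C(C)(C)C)[CH2:5]1` is a five-membered ring of one nitrogen and four carbons. Starting at the ring nitrogen, which carries a methyl group, the ring runs through C4, C7, C6 and C5 and closes back onto the nitrogen. The double bond drawn in the ring joins C7 and C6. C7 bears one hydrogen, and C6 bears a tert-butyl group and no hydrogen. C4 and C5 are the two ring carbons bonded to the nitrogen, and each carries two hydrogens. One of the two on C4 is the named H4, and one of the two on C5 is the named H5. The unnamed hydrogen on each of these carbons stays in place, as do the methyl group on the nitrogen and the tert-butyl group on C6. C4 is bonded to C7, the ring carbon with a hydrogen, whereas C5 is bonded to C6, the ring carbon with the tert-butyl group. So the two carbons that give up a hydrogen have different neighbours. No bond to the ring nitrogen forms or breaks, and the five ring atoms stay joined in the same sequence.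

With H4 and H5 gone from the ring, C4-C7 and C6-C5 gain double-bond character, and C7-C6 drops to a single bond. The products are dihydrogen, `[H][H]`, and the pyrrole `Cn1[cH:4][cH:7][c:6](C(C)(C)C)[cH:5]1`, in which C4 and C5 now bear one hydrogen each.

Counted from the reactant at its lowest located minimum; in this class one molecule passes through the saddle point; all at B3LYP-D3(BJ)/def2-SVP, geometries and harmonic frequencies too, as an ideal gas at 298.15 K and 1 atm. From electronic to Gibbs free energy a barrier adds three changes: zero-point energy, thermal enthalpy, and entropy times minus the temperature. This reaction's barrier: 45.6 kcal/mol in electronic energy, 41.4 kcal/mol in free energy; the correction is -4.2 kcal/mol. Over 159 counted reactions of the class: a median of -4.1 kcal/mol, -4.8 kcal/mol to -3.7 kcal/mol for four in five; here it lies inside that range. A margin of 0.7 kcal/mol around the electronic barrier less 4.1 kcal/mol took in at least four in five of these reactions: keep it for a further reaction. What the median correction gives here, 41.5 kcal/mol, misses the computed 41.4 kcal/mol by 0.1 kcal/mol: inside the margin.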